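Look at what sits on the reacting atoms in this drawing: `FC(F)[C:9]#[N+:5][S-:8].FC(F)(F)Oc1cccc([CH:2]=[O:4])c1>>FC(F)[C:9]1=[N:5][S:8][C@H:2](c2cccc(OC(F)(F)F)c2)[O:4]1`. Start with the left-hand molecule. C9 carries a difluoromethyl group, a carbon with two fluorines and one hydrogen, and C9 is triply bonded to N5. N5 bears a formal plus charge. S8 stands at the end of that chain, bears a formal minus charge, and has N5 as its one neighbour. What about the second molecule? C2 is an aldehyde carbon: it carries one hydrogen and a benzene ring, and it is doubly bonded to O4. That ring holds a trifluoromethoxy group, meta to the ring carbon that bears C2. So you have fluorines on the carbon next to C9, and on the other side you have fluorines on a group that is attached to the ring through oxygen, some way from C2.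

The step drawn here, read from left to right, is a 1,3-dipolar cycloaddition of a nitrile sulfide to a carbonyl group.

Now, what has to change to get from the left side to the right? Two bonds form. C9-O4 is a new bond, and S8-C2 is a new bond. Notice the sense of the addition: the oxygen goes to the nitrile carbon C9, and the sulfur goes to the aldehyde carbon C2. C9-N5, triple on the left, stands as a double bond on the right. O4-C2 drops to a single bond. N5 stays bonded to S8 on both sides, and the formal charges are gone from the drawing of the product.

What do you get? The product is a five-membered ring of one oxygen, one sulfur, one nitrogen and two carbons. Where have the groups gone? The difluoromethyl group stays on C9, which now stands between N5 and O4. The aryl group and the hydrogen stay on C2, which now stands between O4 and S8, and C2 is drawn as a stereocentre with one configuration. So how far have C9-O4 and S8-C2 come at the saddle point, and where does this step stand among its like?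

At B3LYP-D3(BJ)/def2-SVP in the gas phase: electronic energies, counted from the complex of the two partners; a bond's progress is the share made of its change in Wiberg bond order between the path's two ends. The step has a barrier of 11.5 kcal/mol and a reaction energy of -21.1 kcal/mol. At the saddle point C9-O4 measures 1.90 Å (bond order 0.35) and S8-C2 measures 2.68 Å (bond order 0.31). 34%: so far, on the mean, the two forming bonds have come at the saddle point; over 56 steps of the class, computed alike, the median is 32%, and the middle eight tenths run from 29% to 34%: this step lies at the upper edge of that span, within a point of its end. Cut in two at their median reaction energy, -23.5 kcal/mol, these steps stand so: the more downhill half has its saddle points at a median of 31%, the other half at 32%: within a point of each other: in this class the two halves do not part; this step is of the less downhill half. Its class beside two others computed alike, in the order of their median reaction energies; each gives that median and the median of how far the bonds have come at the saddle points: a 1,3-dipolar cycloaddition of a nitrile oxide to a nitrile, 59 steps: -52.5 kcal/mol, 21%; this step's class, 56 steps: -23.5 kcal/mol, 32%; a retro-Diels-Alder loss of an alkyne from a 7-oxanorbornadiene to a furan, 198 steps: +11.1 kcal/mol, 60%. Eight of ten or more of the steps of this step's class keep within 3 points of its median; allow for as much on a next step of the class. On the same geometries the more reliable ωB97M-V/def2-TZVP gives this step a reaction energy of -32.9 kcal/mol. At ωB97M-V/def2-TZVP the median reaction energy for this step's class would be about -36 kcal/mol in place of -23.5 kcal/mol.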